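In the reactant `C[O:6][C:4](=O)/[C:7](C)=[N:8]/N` the reacting atoms are easy to locate. C4 is the carbonyl carbon of a methyl ester and carries the methoxy oxygen O6. C7, its neighbour, bears a methyl group and is doubly bonded to N8, and N8 in turn carries an amino group. In the product `C[O:6][N:8](N)[C:7](C)=[C:4]=O` the methoxy group stands on N8, while C4 keeps its carbonyl oxygen and is drawn doubly bonded to C7. Reading one drawing against the other, O6-N8 forms and C4-O6 breaks; C7-N8 drops to a single bond and C4-C7 rises to a double bond. The reacting atoms C4, C7, N8 and O6 form a ring of four atoms at the transition state.

What would one expect from these drawings alone? The forecaster reasoned that a shift of the oxygen across so small a ring should be geometrically awkward. It reasoned further that the bond to be made should be weak and that the ester bond to be given up should be strong. The forecaster concluded that the product should lie high above the reactant, so the barrier was expected to be very high and the transition state was expected to be late. The forecaster argued that the cleavage at C4 should then be far along at the saddle point while the new bond to N8 would still be long, so that the breaking bond would change before the forming one. The forecaster assumed no intermediate between the two ends, and the path was expected to run in one stage.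

Two conventions are needed to follow the computed path. For the energies, barriers are counted from the minimum at the reactant end of the path; unless something else is named they are given in electronic energy, in the gas phase, at B3LYP-D3(BJ)/def2-SVP. For the bonds, bond orders are Wiberg bond orders in the IAO basis.

The place to begin is the start of the stretch, where the thing to look at is the distance of O6 from N8 and the state of the ester bond: at 1% of the stretch of the path in which the bonds change the electronic energy at B3LYP-D3(BJ)/def2-SVP in the gas phase is 18.1 kcal/mol above the minimum at the reactant end of the path, with O6-N8 at 2.37 Å (bond order 0.01), C4-O6 at 1.37 Å (0.97).

The next thing to ask is where on this stretch the top of the profile stands. In the calculation, the transition state lies at 71% of the stretch of the path in which the bonds change. On this matter of position, the blind forecast that the transition state would be late holds: judged by how far the bond changes have come, the transition state is late.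

How high is the top? The path's own level yields a barrier of 70.5 kcal/mol in electronic energy above the minimum at the reactant end of the path at B3LYP-D3(BJ)/def2-SVP in the gas phase. A single-point energy on the same geometries gives a barrier of 73.3 kcal/mol in electronic energy above the minimum at the reactant end of the path at ωB97M-V/def2-TZVP//B3LYP-D3(BJ)/def2-SVP in the gas phase. The blind forecast of 55.0 kcal/mol for the barrier in electronic energy above the minimum at the reactant end of the path at B3LYP-D3(BJ)/def2-SVP in the gas phase came out 15.5 kcal/mol too low.

Beyond the saddle point the same two distances are worth reading again near the product end, where the methoxy oxygen has changed partners: at 98% of the stretch of the path in which the bonds change the electronic energy at B3LYP-D3(BJ)/def2-SVP in the gas phase is 64.7 kcal/mol above the minimum at the reactant end of the path, with O6-N8 at 1.50 Å (bond order 0.85), C4-O6 at 2.22 Å (0.10).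

There remains the question of how the two bond changes are distributed over the stretch. For the new bond, O6-N8 reaches half of its change at 64% of the stretch of the path in which the bonds change, and for the ester bond, C4-O6 reaches half of its change at 62% of that stretch. Regarding the sequence, the blind forecast that C4-O6 would change before O6-N8 along the path stays open: the calculation does not settle it. As to the number of stages, the forecast that the path would run in one stage holds: along the path the bonds change in one stage.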